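Begin at the reactant end of the path, before any bond has started to change. Two separate molecules stand in front of you, and the step as drawn is this: `O=C(c1cccc([C:1]#[N+:5][S-:9])c1)C(F)(F)F.[CH:2]#[CH:7]>>O=C(c1cccc(-[c:1]2[n:5][s:9][cH:7][cH:2]2)c1)C(F)(F)F`. The step drawn here, read from left to right, is a 1,3-dipolar cycloaddition of a nitrile sulfide to an alkyne.

What do you have on the left? One molecule is built on a benzene ring. That ring carries two groups, with a single ring carbon between them on one side. One group is a trifluoroacetyl group: a carbonyl carbon with its doubly bonded oxygen and a trifluoromethyl group. The other is the chain that reacts, three atoms in a row: C1, N5 and S9. C1 is bonded to the benzene ring and joined to N5 by a triple bond. N5 carries a formal plus charge and S9 a formal minus charge, and S9 has N5 as its one bonded neighbour.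

And the second molecule? It is the alkyne in its plainest form: C2 and C7 are joined by a triple bond, and each carries one hydrogen and no other group.

Which atoms meet? Look at the two ends of the chain. C1 takes C2 as a new neighbour, so C1-C2 forms. S9 takes C7, so S9-C7 forms. That makes two new bonds, and N5, in the middle of the chain, gains no new neighbour.

Does anything break? Nothing does: every bond drawn in the reactants is still there in the product. C1-N5 is drawn as a triple bond on the left and as a ring bond on the right, and C2-C7 is drawn the same way.

What comes out? The product carries a new five-membered ring of three carbons, one nitrogen and one sulfur. Walk round it: C1 to N5, N5 to S9, S9 to C7, C7 to C2, and C2 back to C1.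

What sits on the reacting atoms? C1 bears the benzene ring, with the trifluoroacetyl group two ring positions away from the carbon attached to C1. C2 and C7 bear their hydrogens, and N5 and S9 bear no group at all.

Counted from the complex of the two partners, the energies are electronic, at B3LYP-D3(BJ)/def2-SVP in the gas phase; how far a bond has come is measured by the share made of its change in Wiberg bond order from end to end of the path. This step's barrier is 13.1 kcal/mol and its reaction energy -77.2 kcal/mol. The saddle point has C1-C2 at 2.29 Å (bond order 0.24) and S9-C7 at 2.78 Å (bond order 0.22). The 205 steps of its class, computed alike, have a median of 18% for how far the two forming bonds have come at the saddle point, and eight of ten lie between 16% and 20%; here it is 18% on the mean: this step lies inside that span. These steps split at their median reaction energy, -75.4 kcal/mol: the more downhill half has its saddle points at a median of 17%, the other half at 19%: in this class the bonds have come less far at the saddle points of the more downhill steps; this step is of the more downhill half. Its class beside two others computed alike, in the order of their median reaction energies; each gives that median and the median of how far the bonds have come at the saddle points: this step's own class, 205 steps: -75.4 kcal/mol, 18%; 97 steps of the kind a transfer of two hydrogens from an amine borane to a carbonyl group: -15.3 kcal/mol, 38%; 49 steps of the kind a loss of carbon monoxide from a pyrrole-2,3-dione to an imidoylketene: +39.7 kcal/mol, 75%. In this step's class the bonds have come within 2 points of the class's median in eight of ten or more of the steps: so much to allow for on a next step of the class; less far the more downhill that next step is. B3LYP-D3(BJ)/def2-SVP puts this step's reaction energy too high: on the same geometries ωB97M-V/def2-TZVP gives -85.4 kcal/mol. At ωB97M-V/def2-TZVP the median reaction energy for this step's class would be about -83 kcal/mol in place of -75.4 kcal/mol. At ωB97M-V/def2-TZVP the median reaction energy for the loss of carbon monoxide from a pyrrole-2,3-dione to an imidoylketene would be about +31 kcal/mol in place of +39.7 kcal/mol.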